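Which bonds are new, and which change, in the step `O=C[c:5]1[cH:1][cH:2]o[cH:4]1.C1CC1[CH:9]=[O:7]>>O=C[C:5]1=[CH:1][C@@H:2]2O[C@H:4]1[O:7][C@H:9]2C1CC1`? On the left, C5 of the furan ring bears a formyl group and stands next to C4, and C2 and C4 are the two ring carbons bonded to the ring oxygen; C1, C2 and C4 each bear one hydrogen. In the second molecule, cyclopropanecarbaldehyde, C9 bears a cyclopropyl group and one hydrogen and is double-bonded to O7. As drawn, from left to right, this step is a hetero-Diels-Alder reaction of a diene with a heterodienophile. The chain C2, C1, C5, C4 is the diene, and C9-O7 is the heterodienophile. The right side holds one molecule, a bicycle, in which two new bonds appear: C2-C9 forms and C4-O7 forms. No atom leaves its partner. C9-O7 drops to a single bond, and so do C2-C1 and C5-C4, while C1-C5 rises to a double bond that carries the formyl group at its C5 end. A six-membered ring now runs through C2, C1, C5, C4, O7 and C9, and the furan oxygen bridges C2 and C4. C4 is bonded to two oxygens, the bridging one and O7. C9 bears O7, C2, the cyclopropyl group and one hydrogen. C2, C4 and C9 are drawn as defined stereocentres. One set of geometries, optimised at B3LYP-D3(BJ)/def2-SVP, serves both levels; each reaction energy is taken between the separate, relaxed molecules of the two sides; electronic energies in the gas phase are used throughout. From B3LYP/def2-SVP to B3LYP-D3(BJ)/def2-SVP this step's reaction energy goes from 15.4 kcal/mol to 9.5 kcal/mol; the shift is -5.9 kcal/mol. In this class, with 648 steps counted, the shift has its median at -6.7 kcal/mol; -8.3 kcal/mol to -5.1 kcal/mol holds eight of ten; among those counted, this step lies inside that span. As to a further step of the class, the estimate of the reaction energy at B3LYP-D3(BJ)/def2-SVP is the value at B3LYP/def2-SVP less 6.7 kcal/mol, usually to within 1.6 kcal/mol (how far the span above reaches from its median); that margin is on the change of level alone. This step by the rule: 15.4 kcal/mol less 6.7 kcal/mol comes to 8.7 kcal/mol, where B3LYP-D3(BJ)/def2-SVP gives 9.5 kcal/mol, 0.8 kcal/mol away, inside the margin.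

How often such an estimate holds was counted on some computed cases of the class; for further cases it may hold less often.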